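`N#CC/[CH:9]=[CH:8]/[CH2:2][B:1](Cl)Cl>>N#CC[C@H:9]([CH:8]=[CH2:2])[B:1](Cl)Cl`

`CC(C)O/[CH:9]=[CH:8]/[CH2:2][B:1](Cl)Cl>>CC(C)O[C@@H:9]([CH:8]=[CH2:2])[B:1](Cl)Cl`

The pair shown is made of two reactions of a single class: each time, from left to right as drawn, a 1,3-borotropic shift of an allylboron compound.

Same in both: one molecule on each side, a boron B1 with two chlorines on it, and the three-carbon unit C2, C8, C9 it is attached to. Left-hand side, each member: B1 sits on the methylene carbon C2, C2 is singly bonded to C8, and C8 is double-bonded to C9. Right-hand side, each member: B1 sits on C9, and C2 is a terminal methylene end, double-bonded to C8. Each right-hand side is an isomer of its left-hand side. Bond changes, told once for both: B1-C9 is the new bond, B1-C2 is lost, C2-C8 rises to a double bond, and C8-C9 drops to a single bond. The one group that is changed stands on C9: the cyanomethyl member has a cyanomethyl group there, a methylene carrying a cyano group and attached through that methylene carbon; the isopropoxy member has an isopropoxy group, attached through its oxygen. Either way the group sits directly on an atom whose bonds change. On the left-hand side, C9 is the alkene end two bonds from C2, the carbon holding B1; on the right-hand side, the group and B1 share C9, a stereocentre.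

The four reaction energies are electronic energies, computed for the gas phase; one definition serves both members: right-hand side less left-hand side, taken between the reactant and the product, each at its lowest located minimum; reaction energies are ranked with their signs, the more negative being the lower, and not ranked at 1.0 kcal/mol or less apart; structures are not part of the comparison: reactants and products are those optimised at B3LYP-D3(BJ)/def2-SVP for both levels.

The cyanomethyl member has a reaction energy of 1.7 kcal/mol at B3LYP-D3(BJ)/def2-SVP, the isopropoxy member one of 10.1 kcal/mol, so that the cyanomethyl member lies 8.4 kcal/mol lower.

At ωB97M-V/def2-TZVP the cyanomethyl member shows a reaction energy of 2.2 kcal/mol, the isopropoxy member one of 8.9 kcal/mol; the difference comes to 6.7 kcal/mol, and the lower value belongs to the cyanomethyl member.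

Subtracting the cyanomethyl member's reaction energy from the isopropoxy member's gives the energy of a formal exchange: the isopropoxy member's reaction forwards, the cyanomethyl member's backwards.

Between B3LYP-D3(BJ)/def2-SVP and ωB97M-V/def2-TZVP the shifts in reaction energy are +0.5 kcal/mol for the cyanomethyl member, -1.2 kcal/mol for the isopropoxy member; with its sign, the difference is +8.4 kcal/mol before and +6.7 kcal/mol after the change, 1.7 kcal/mol apart.

Within the class (130 counted pairs from 95 reactions), signs aside, the median is 0.8 kcal/mol for a reaction energy's shift and 1.4 kcal/mol for a difference's change, and 2.2 kcal/mol bounds the change in eight pairs out of ten; ranking is possible at B3LYP-D3(BJ)/def2-SVP for 105 pairs: at ωB97M-V/def2-TZVP the ranking comes out the same in 97, opposite in none, too close to call in 8; this pair was itself counted for the class.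

For one more pair from the class, the difference at B3LYP-D3(BJ)/def2-SVP serves as the estimate at ωB97M-V/def2-TZVP, to within 2.2 kcal/mol eight times out of ten; of the 105 ranked pairs the ranking survives in 97; for a single reaction energy the median shift, 0.8 kcal/mol, is not above the 1.4 kcal/mol by which a difference changes; what is measured is the change of level, not the error of either level.

The rule, applied to this pair, misses by 1.7 kcal/mol, within the 2.2 kcal/mol allowed; at B3LYP-D3(BJ)/def2-SVP as at ωB97M-V/def2-TZVP, the lower reaction energy belongs to the cyanomethyl member.

How often such an estimate holds was counted on some computed cases of the class; for further cases it may hold less often.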